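`COC(=O)C[C:5]#[N+:8][S-:7].CO[CH:4]=[CH2:3]`

Note to self: two bonds to make here, C5-C4 and S7-C3, and none to break outright, in `COC(=O)C[C:5]#[N+:8][S-:7].CO[CH:4]=[CH2:3]>>COC(=O)C[C:5]1=[N:8][S:7][CH2:3][C@@H:4]1OC`. Start with the left partner, `COC(=O)C[C:5]#[N+:8][S-:7]`. C5 is the carbon of the triple bond, N8 is the central atom and S7 is the terminal atom. The three make up a linear-looking chain as drawn, with the formal plus charge on N8 and the formal minus charge on S7. On the other end of the chain from S7, C5 also carries a methylene, and that methylene leads on to the methyl ester group. The other partner, `[CH2:3]=[CH:4]OC`, brings a carbon-carbon double bond. C4 bears the methoxy group and C3 is the methylene end. Now pair up the ends as drawn: C5 goes to the methoxy-bearing carbon and S7 goes to the methylene end. Each new bond joins one end of the chain to one end of the double bond, and both belong to the one step drawn here. C4-C3 drops to a single bond. The nitrogen-sulfur bond is drawn single on both sides. Both formal charges are gone on the right, where every atom is neutral as drawn. The product is `COC(=O)C[C:5]1=[N:8][S:7][CH2:3][C@@H:4]1OC`. It carries a five-membered ring of one nitrogen, one sulfur and three carbons. Walking round it: C5 double to N8, N8 to S7, S7 to C3, C3 to C4, C4 back to C5. Every heavy atom of both reactants is present in the product, with none lost. Energies are electronic, at B3LYP-D3(BJ)/def2-SVP; the barrier is counted from the complex of the two partners; each number in a solvent rests on single points at the gas-phase geometries and is set against the gas phase; 0.5 kcal/mol or less counts as about the same. The calculation gives this step a barrier of 15.9 kcal/mol in the gas phase. In the product, C4 bears the methoxy group and a hydrogen, and C3 is a methylene between C4 and S7. The conductor-like model raises the barrier by 1.8 kcal/mol in acetonitrile and raises it by 0.9 kcal/mol in toluene. The ester group and the methylene attached to C5 stand outside the product's ring and carry through unchanged as drawn. SMD raises the barrier by 2.2 kcal/mol in acetonitrile and raises it by 1.3 kcal/mol in toluene. C4 is the one stereocentre of the product, drawn with a single configuration. The conductor-like model and SMD lie within 0.5 kcal/mol of each other in the barrier, for each solvent. Charges are IAO charges. The labelled atoms are C5, N8 and S7 of the chain and C4 and C3 of the alkene; at them C5-C4 and S7-C3 form, C4-C3 drops to a single bond, and C5-N8 is drawn triple on the left and double on the right. At the transition state the labelled atoms bear about as much charge, signs aside, as at the reactant end of the path. Of every 100 steps computed alike whose labelled atoms bear about as much charge, signs aside, at the transition state, acetonitrile in the conductor-like model lowers the barrier in 48, leaves it about the same in 35 and raises it in 17: this step is one of the 17 with the higher barrier; in SMD acetonitrile raises this step's barrier.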